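How high is the barrier of the step `C[C@:8]12[C@@H](C(N)=O)C[C@H:5]([CH:3]=[N:2]1)[N:4]=[N:7]2>>C[C:8]1=[N:2][CH:3]=[CH:5]C[C@@H]1C(N)=O.[N:4]#[N:7]`, and what does it come to at each level of theory applied to its structures?

Two bonds have to break, C8-N7 and N4-C5, and no bond forms between atoms that were apart. The remaining changes are changes of order: N7-N4 rises to a triple bond, C8-N2 rises to a double bond, C5-C3 rises to a double bond, and C3-N2 drops to a single bond. In the reactant, C8 and C5 are the two bridgeheads of a bicycle. Three bridges join them: N2 and C3, linked by a double bond; N7 and N4, also linked by a double bond; and a two-carbon bridge whose carbon next to C8 carries the amide group. C8 also bears the methyl group. The ring of the organic product keeps six atoms, with a double bond at C8-N2 and another at C5-C3, and the two nitrogen atoms N4 and N7 leave as dinitrogen. As drawn, from left to right, this step is a retro-Diels-Alder loss of dinitrogen from the bicyclic adduct of an azine and an alkene.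

How high does the saddle point stand, and how far does that number differ from level to level? The saddle point and the minima on both sides were optimised at B3LYP-D3(BJ)/def2-SVP, and every other level named here is a single point on those geometries. Unless something else is named, an energy here is an electronic energy at B3LYP-D3(BJ)/def2-SVP in the gas phase, and a barrier is counted from the reactant at its lowest located minimum. The calculation finds an 8.3 kcal/mol barrier in electronic energy above the reactant at its lowest located minimum at B3LYP-D3(BJ)/def2-SVP in the gas phase. The step as a whole comes with a -31.9 kcal/mol reaction energy in electronic energy between the separate, relaxed molecules of the two sides at B3LYP-D3(BJ)/def2-SVP in the gas phase.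

Take B3LYP/def2-SVP next. This single point yields an 8.0 kcal/mol barrier in electronic energy above the reactant at its lowest located minimum at B3LYP/def2-SVP//B3LYP-D3(BJ)/def2-SVP in the gas phase. For the two sides of the reaction it yields a -37.4 kcal/mol reaction energy in electronic energy between the separate, relaxed molecules of the two sides at B3LYP/def2-SVP//B3LYP-D3(BJ)/def2-SVP in the gas phase. In electronic energy in the gas phase, the change from B3LYP-D3(BJ)/def2-SVP to B3LYP/def2-SVP//B3LYP-D3(BJ)/def2-SVP moves the barrier, counted from the reactant at its lowest located minimum, by 0.3 kcal/mol, which counts as about the same.

What does the barrier come to at M06-2X/6-31G(d)? The answer is an 11.5 kcal/mol barrier in electronic energy above the reactant at its lowest located minimum at M06-2X/6-31G(d)//B3LYP-D3(BJ)/def2-SVP in the gas phase. The two sides of the reaction are then linked by a -30.8 kcal/mol reaction energy in electronic energy between the separate, relaxed molecules of the two sides at M06-2X/6-31G(d)//B3LYP-D3(BJ)/def2-SVP in the gas phase. In electronic energy in the gas phase, the change from B3LYP-D3(BJ)/def2-SVP to M06-2X/6-31G(d)//B3LYP-D3(BJ)/def2-SVP raises the barrier, counted from the reactant at its lowest located minimum, by 3.2 kcal/mol.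

The remaining level is ωB97X-D/def2-SVP. Its single points give a 13.3 kcal/mol barrier in electronic energy above the reactant at its lowest located minimum at ωB97X-D/def2-SVP//B3LYP-D3(BJ)/def2-SVP in the gas phase. For the whole step they give a -30.2 kcal/mol reaction energy in electronic energy between the separate, relaxed molecules of the two sides at ωB97X-D/def2-SVP//B3LYP-D3(BJ)/def2-SVP in the gas phase. In electronic energy in the gas phase, the change from B3LYP-D3(BJ)/def2-SVP to ωB97X-D/def2-SVP//B3LYP-D3(BJ)/def2-SVP raises the barrier, counted from the reactant at its lowest located minimum, by 5.0 kcal/mol.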